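The drawing has three species on each side: `c1ccc(cc1)CCC[C@]([OH:5])(CC(c1c(ccc(c1)F)OC)(C)C)C(F)(F)F.[C:7]([n+:9]1cn(cc1)C)(=O)C.CC(C)C([O-:6])=O>>c1(F)cc(c(cc1)OC)C(C[C@](CCCc1ccccc1)([O:5][C:7](=O)C)C(F)(F)F)(C)C.CC(C([OH:6])=O)C.Cn1cc[n:9]c1`. On the left stand the substrate `C(C[C@@](C(F)(F)F)([OH:5])CCCc1ccccc1)(C)(c1cc(ccc1OC)F)C`, the acetyl methylimidazolium `O=[C:7](C)[n+:9]1cn(C)cc1` and the isobutyrate `CC(C(=O)[O-:6])C`. In the substrate, the carbon that bears the hydroxyl group also carries a trifluoromethyl group and a phenylpropyl chain. Its fourth bond goes to a methylene group, which leads to a carbon with two methyl groups and an aryl ring with methoxy and fluoro substituents. O5 and H5 are the hydroxyl atoms of the substrate. C7 is the acetyl carbonyl carbon, joined to the ring nitrogen N9 of the cation, and O6 is an oxygen of the isobutyrate. The ring carries the positive charge and the isobutyrate the negative one, whereas the three products are drawn neutral. In the products the O5-C7 bond forms and the H5-O6 bond forms, while the C7-N9 bond breaks and the O5-H5 bond breaks.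

The change drawn is an acyl transfer from an acyl imidazolium ion to an alcohol, with a carboxylate taking the proton.

The forecaster had the structures, the changing bonds, the method and the questions, and no number. The forecaster reasoned that the acyl imidazolium would be a very strong acylating agent with an excellent leaving group. That should favour a low barrier. The forecaster argued that the fully substituted carbon next to O5 would work against this. It also thought that the trifluoromethyl group would make O5 a poor nucleophile and the hydroxyl proton easier to take. The forecaster expected a tightly bound ion pair in the gas phase, and that part of its attraction would be given up when the carboxylate serves as a base. The forecaster inferred its figure for the barrier from these opposing effects. For the transition state, it reasoned that a weakly nucleophilic O5 would need substantial deprotonation to bond effectively to C7. It therefore expected a stretched O5-H5 bond with H5 shared with O6. The forecaster pictured O5-C7 in the transition structure as clearly within bonding range and long beside a finished ester single bond.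

Behind energies and geometries stands OrbMol v2, a neural network potential. The potential was built to copy ωB97M-V with def2-TZVPD. A small network trained on related steps at the potential's target DFT level corrected each electronic energy. The scale is gas-phase electronic energy, from the minimum on the reactant side; at the reactant end the molecules form a single complex.

For this step the calculation arrives at a barrier of 14.2 kcal/mol. The blind guess of 16.0 kcal/mol for the barrier came out 1.8 kcal/mol too high. The step itself has a reaction energy that comes to -13.3 kcal/mol between the two end minima, the products staying together as one complex. The start is one located arrangement of the partners, in one conformer, which need not be the lowest.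

Geometry is the next question. For the ester bond, the computation shows O5-C7 at 1.77 Å at the saddle, beside O5-C7 measuring 1.35 Å at the product end of the path. The blind forecast of 1.75 Å for O5-C7 at the saddle ended up 0.02 Å too short. The bond to the imidazole ring has C7-N9 of length 1.47 Å at the path's reactant end and C7-N9 at 1.56 Å at the saddle point. The new bond to the proton shows an H5-O6 distance of 1.00 Å in the transition state and H5-O6 at 0.99 Å at the path's end.

Bond orders are Wiberg values, from GFN2-xTB. On that scale the ester bond and the ring bond have an O5-C7 bond order of 0.49 at the saddle point and a C7-N9 bond order of 0.75. The two bonds of the proton have an H5-O6 bond order of 0.75 and an O5-H5 bond order of 0.07. The hydroxyl bond itself appears as O5-H5 at 1.00 Å in the path's first minimum and O5-H5 at 1.72 Å in the transition structure. The forecast of 1.20 Å for O5-H5 lay 0.52 Å too short. Electronic energies contain no zero-point energy, while a hydrogen moves in this step. The drawing leaves out a hydrogen bond from the former H5 to a carbonyl oxygen, present at the end. At the end of this path the imidazole has left the carbon; a shallow tetrahedral adduct on the way is not ruled out at the reference level.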